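Bonds to be made and broken, by atom label, come straight from the drawing: `CC(C)[C:1]1=[CH:3][C@H:9](C)[C:2](=[O:6])[CH2:8]1>>CC(C)[C:1](/[CH:3]=[CH:9]/C)=[CH2:8].[C-:2]#[O+:6]`. The step drawn here, read from left to right, is a cheletropic loss of carbon monoxide from a cyclic ketone to a diene. C9-C2 and C8-C2 have to break, both at the carbonyl carbon C2, and no pair of atoms that starts apart gets joined. The ketone is a five-membered ring, with C1, C3, C9, C2 and C8 in that order around it and O6 double-bonded to C2. C1 carries an isopropyl group and is double-bonded to C3, which carries one hydrogen. C9 is a stereocentre with one hydrogen and a methyl group, and C8 is a methylene carbon between C2 and C1. In the open-chain diene, C3-C1 drops to a single bond, C9-C3 rises to a double bond, and C1-C8 rises to a double bond that ends in a methylene group. C1 and the methyl group stand trans across C9-C3, and C9 is a stereocentre no longer. C2 and O6 leave as carbon monoxide: C2-O6, drawn double in the ketone, is drawn triple there, with a formal minus charge on C2 and a formal plus charge on O6. Every barrier is taken from the reactant at its lowest located minimum; every structure stays as optimised in the gas phase; a solvent model changes the energy alone; every barrier here is an electronic energy at B3LYP-D3(BJ)/def2-SVP. In the gas phase this step's barrier is 52.7 kcal/mol; in a conductor-like polarizable continuum model of toluene it is 53.8 kcal/mol, a shift of +1.1 kcal/mol with the change of medium. Among the steps counted for the class, 453 in all, a median shift of +1.1 kcal/mol is found, and a span of +0.6 kcal/mol to +1.4 kcal/mol for eight of ten; this step belongs to those counted and lies within that span. Should a further step of the class come up, add 1.1 kcal/mol to the value in the gas phase, and the result estimates that step's barrier in the conductor-like model of toluene; that estimate has a margin of 0.5 kcal/mol (so far does the span reach from its median); the margin tells how well the one medium's barrier can stand in for the other's, nothing on the continuum model's accuracy. For the step at hand, 52.7 kcal/mol plus 1.1 kcal/mol gives 53.8 kcal/mol, the very value computed in the conductor-like model of toluene, to the tenth; without the 1.1 kcal/mol of the rule the gap is 1.1 kcal/mol.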